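`C[C:3](C)([S@+:1]([CH2-:8])[c:7]1ccc([N+](=O)[O-])cc1)[CH3:6]>>O=[N+]([O-])c1cc[c:7]([S:1][CH3:8])cc1.C[C:3](C)=[CH2:6]`

`C[C:3](C)([S@@+:1](c1cc(F)cc(F)c1)[CH2-:8])[CH3:6]>>Fc1cc(F)cc([S:1][CH3:8])c1.C[C:3](C)=[CH2:6]`

As drawn, from left to right, either reaction is an alpha',beta elimination of a free sulfonium ylide over five centres, the ylide carbon taking the beta hydrogen, giving an alkene and a sulfide.

Both reactions share one reacting core: a sulfonium ylide whose positively charged sulfur S1 carries three groups, namely the negatively charged methylene carbon C8, a tert-butyl group bound through its quaternary carbon C3, and an aryl ring bound through C7. C3 bears two methyl groups and the methyl carbon C6, and C6 carries the transferred hydrogen H6. In the 4-nitrophenyl member and the 3,5-difluorophenyl member alike, H6-C8 forms, H6-C6 breaks and C3-S1 breaks, while C6-C3 rises to a double bond. The five centres of the elimination are S1, C8, H6, C6 and C3. The one group that differs is the aryl group on S1, an atom that loses a bond. In the 4-nitrophenyl member the ring carries a nitro group para to C7; in the 3,5-difluorophenyl member it carries fluorine atoms at both positions meta to C7. These substituents stand further off from the reacting atoms, on ring carbons whose drawn bonds stay as they are. The products are isobutene, built from C3, C6 and the two methyl groups, and a neutral sulfide in which C8 has become a methyl group on S1: methyl 4-nitrophenyl sulfide from the 4-nitrophenyl member, methyl 3,5-difluorophenyl sulfide from the 3,5-difluorophenyl member.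

No lower barrier is named where the two lie within 1.0 kcal/mol; both members' barriers are counted from the reactant at its lowest located minimum; the kind of energy and the medium stay the same throughout: electronic energy, in the gas phase; the energies at both levels rest on the geometries optimised at B3LYP-D3(BJ)/def2-SVP. The 4-nitrophenyl member comes to a barrier of 8.3 kcal/mol at B3LYP/def2-SVP, the 3,5-difluorophenyl member to one of 9.5 kcal/mol; the gap is 1.2 kcal/mol, and the lower barrier is the 4-nitrophenyl member's. At B3LYP-D3(BJ)/def2-SVP the barrier is 8.9 kcal/mol for the 4-nitrophenyl member and 9.7 kcal/mol for the 3,5-difluorophenyl member, a gap of 0.8 kcal/mol: too close to call. Between B3LYP/def2-SVP and B3LYP-D3(BJ)/def2-SVP the two barriers move by +0.6 kcal/mol (the 4-nitrophenyl member) and +0.2 kcal/mol (the 3,5-difluorophenyl member); taken as the 3,5-difluorophenyl member's barrier less the 4-nitrophenyl member's, the gap is +1.2 kcal/mol at B3LYP/def2-SVP and +0.8 kcal/mol at B3LYP-D3(BJ)/def2-SVP, a move of 0.4 kcal/mol. Among 40 counted pairs that 33 reactions of the class form, the sizes of the moves have these medians: 0.6 kcal/mol for a barrier, 0.4 kcal/mol for a gap; for eight of ten gaps the move is 0.8 kcal/mol or less; 29 of the pairs have a gap that is called at B3LYP/def2-SVP: at B3LYP-D3(BJ)/def2-SVP the order is kept in 21 of these, turned round in none and too close to call in 8; the count takes in this pair too. Turning to a further pair of the class, what the gap is at B3LYP/def2-SVP serves as the estimate at B3LYP-D3(BJ)/def2-SVP, and eight of ten stay within 0.8 kcal/mol of that; a single barrier moves further, though by less than twice as much: 0.6 kcal/mol in the median against 0.4 kcal/mol; these numbers leave aside how near either level comes to the truth. This pair's gap moves by 0.4 kcal/mol, within the allowance of 0.8 kcal/mol; the pair's order, called at B3LYP/def2-SVP, comes too close to call at B3LYP-D3(BJ)/def2-SVP.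

How often such an estimate holds was counted on some computed cases of the class; for further cases it may hold less often.

With the geometries unchanged, a better level, ωB97M-V/def2-TZVP, gives barriers of 20.0 kcal/mol for the 4-nitrophenyl member and 19.4 kcal/mol for the 3,5-difluorophenyl member.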